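Five atoms make up the ring in which the bonds change, and the drawn reaction carries their labels: `COC(=O)C[N+:7](=[CH2:3])[O-:5].COC(=O)OC[C:2]#[CH:1]>>COC(=O)C[N:7]1[CH2:3][C:2](COC(=O)OC)=[CH:1][O:5]1`. C3, N7 and O5 belong to `[CH2:3]=[N+:7]([O-:5])CC(=O)OC`; C2 and C1 are the two carbons of the triple bond in `[CH:1]#[C:2]COC(=O)OC`. Two bonds form, C3-C2 and O5-C1, and the product has a five-membered ring with a double bond between C2 and C1. C3-N7 drops to a single bond.

What is changed in the second reaction? Its triple bond belongs to `[CH:1]#[C:2]CCOC`, and the other partner stays the same. In both reactions a methylene stands on C2. That methylene bears the methoxycarbonyloxy group in one member and the methoxymethyl group in the other. The change sits on no atom of the ring: C2 gains a bond, and the group stands on the atom next to C2.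

Does a group placed there reach the barrier at all, and in which direction? Unless something else is named, barriers are counted from the separated molecules and given in electronic energy, in the gas phase, at ωB97M-V/def2-TZVP//B3LYP-D3(BJ)/def2-SVP. For this pair, the calculation finds that from the methoxymethyl member to the methoxycarbonyloxy member the barrier in electronic energy above the separated molecules at ωB97M-V/def2-TZVP//B3LYP-D3(BJ)/def2-SVP in the gas phase goes down by 3.3 kcal/mol, from 12.7 kcal/mol to 9.4 kcal/mol.

With the barriers named, the two transition states come next. Bond orders are Wiberg bond orders in the IAO basis and charges are IAO charges, at B3LYP-D3(BJ)/def2-SVP. The group stands next to C2. The bond to ask about is C3-C2, then O5-C1. Has either of them come further than the other in either member? C3-C2 and O5-C1 are about equally far along at the transition state of the methoxycarbonyloxy member, and C3-C2 and O5-C1 are about equally far along at the transition state of the methoxymethyl member.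

How do the two members compare in those bonds and at the atoms of the other partner? Set side by side, the two members are about the same in the share of its change in bond order that C3-C2 has made, the share of its change in bond order that O5-C1 has made, the charge on C3 and the charge on O5, all at the transition state. On the path as a whole, the transition state is early in both members.

That leaves the two carbons of the triple bond. Does the charge there differ between the members? Start at the atom that carries the methylene, where the charge on C2 at the transition state of the methoxycarbonyloxy member, -0.12 e, is more negative than that at the transition state of the methoxymethyl member, -0.08 e. Its neighbour in the triple bond is C1, and the charge on C1 at the transition state of the methoxycarbonyloxy member, -0.15 e, is more positive than that at the transition state of the methoxymethyl member, -0.18 e.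

Where does the step end? For the two products, the reaction energy in electronic energy between the separate, relaxed molecules of the two sides at ωB97M-V/def2-TZVP//B3LYP-D3(BJ)/def2-SVP in the gas phase for the methoxymethyl member, -54.3 kcal/mol, and that for the methoxycarbonyloxy member, -55.0 kcal/mol, are about the same.

How far does the effect hang on the method? In the calculation, the barrier in electronic energy above the separated molecules at B3LYP-D3(BJ)/def2-SVP in the gas phase for the methoxycarbonyloxy member, 3.7 kcal/mol, is lower than that for the methoxymethyl member, 6.8 kcal/mol.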